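What has to happen, bond by bond, in `C[C:8](=O)[N:5](N)[CH:9]=O>>C[CH:8]=O.N[N:5]=[C:9]=O`, and what allowance goes with a barrier for it?

The bond to be made is C8-H9, and the bonds to be broken are C9-H9 and N5-C8. What is called its class here: steps of two public data sets, computed anew, whose bonds form, break and change in order between the same elements and in the same pattern as this one's.

Take the reactant atom by atom. It is a hydrazine in which one nitrogen, N5, carries three groups: an amino group, an acetyl group through C8 and a formyl group through C9. N5 bears no hydrogen. Besides its bond to N5, C8 carries a methyl group and a carbonyl oxygen. Besides its bond to N5, C9 carries a carbonyl oxygen and the hydrogen H9. The amino group stays on N5, with its nitrogen-nitrogen bond and its two nitrogen-hydrogen bonds drawn alike on both sides of the arrow. The methyl group and both carbonyl oxygens also stay where they are drawn.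

H9 is the atom that changes partner: it leaves C9 and ends on C8. At the saddle point the reacting atoms C8, N5, C9 and H9 form a ring of four atoms. With N5-C8 broken, one molecule becomes two.

Two things are new in the products. C8-H9 is a new bond, and C8 now bears the methyl group, its oxygen and the former H9: this is acetaldehyde, `CC=O`. N5-C9 rises to a double bond, and C9 now bears N5 and its oxygen, while N5 bears C9 and the amino group: this is amino isocyanate, `NN=C=O`.

Gas phase, electronic energies, barriers from the minimum at the reactant end of the path; the geometries come from B3LYP-D3(BJ)/def2-SVP. Between B3LYP/def2-SVP and B3LYP-D3(BJ)/def2-SVP this step's barrier moves by +0.6 kcal/mol: from 69.1 kcal/mol to 69.7 kcal/mol. That move has a median of -0.3 kcal/mol in its class (86 steps computed alike) and runs from -0.7 kcal/mol to +0.2 kcal/mol in eight of ten: this step lies over the upper end of that span. The class's median move, -0.3 kcal/mol, is small: what counts on a next step of this class computed alike is the allowance: the barrier at B3LYP/def2-SVP with the median added came within 0.5 kcal/mol of the barrier at B3LYP-D3(BJ)/def2-SVP in eight of ten or more of these steps. On this step itself 69.1 kcal/mol with the median added gives 68.8 kcal/mol, 0.9 kcal/mol from the 69.7 kcal/mol at B3LYP-D3(BJ)/def2-SVP: outside that allowance; with nothing added the two barriers lie 0.6 kcal/mol apart; this step is itself among the 86 steps counted.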